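Which bonds have to be made and changed in `C[C:9](=[C:6]=N)[CH:3]=[O:4]>>[H]/N=[C:6]1/[CH:3]2[O:4][C:9]12C`, and how high is the barrier of this step?

Start with the bonds by their labels: C3-C6 forms, C9-O4 forms, C9-C6 drops to a single bond and C3-O4 drops to a single bond. In this step, as in every member of its class, a carbon-carbon bond forms, a carbon-oxygen bond forms, a carbon-carbon double bond becomes a single bond and a carbon-oxygen double bond becomes a single bond; the members are steps that start from one molecule, all from a public data set and recomputed here. Of a structure only the changing bonds, and which of them have an atom in common, decide on membership; 9 non-hydrogen atoms is the largest member's size.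

Now the molecules. On the left stands one open-chain molecule with six non-hydrogen atoms. C9 carries a methyl group and belongs to a ketenimine unit: its double bond runs to C6, and C6 has another double bond to a nitrogen bearing one hydrogen. C9 also carries the aldehyde group, whose carbon is C3, and C3 bears one hydrogen and its double bond to the carbonyl oxygen O4. At the saddle point the reacting atoms C3, O4, C9 and C6 form a ring of four atoms. On the right stands a bicyclic molecule with two rings of three atoms, one of C3, C6 and C9, the other of C3, O4 and C9, with C3 and C9 in both. C3 now bears its hydrogen, C6, O4 and C9. C9 bears the methyl group, with O4 and C6 as its ring partners. C6 is an imine carbon in the all-carbon ring, double-bonded to the nitrogen with its hydrogen.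

On geometries from B3LYP-D3(BJ)/def2-SVP throughout: electronic energies in the gas phase, with barriers from the minimum at the reactant end of the path. At B3LYP-D3(BJ)/def2-SVP this step's barrier is 87.1 kcal/mol, at ωB97M-V/def2-TZVP 86.2 kcal/mol: a move by -0.9 kcal/mol. The 118 steps of its class computed alike show -2.7 kcal/mol in the median for that change, eight of ten between -4.7 kcal/mol and -1.2 kcal/mol: this step lies over the upper end of that span. Take the barrier at B3LYP-D3(BJ)/def2-SVP of a next step computed alike and add the median of its class; the barrier at ωB97M-V/def2-TZVP should lie within 2.0 kcal/mol of that: in the class itself that held for eight of ten or more of the steps. If nothing is added, this step's barrier at B3LYP-D3(BJ)/def2-SVP is 0.9 kcal/mol off the one at ωB97M-V/def2-TZVP; the class's median added gives a sum of 84.4 kcal/mol, 1.8 kcal/mol away: within the allowance; here the barrier at B3LYP-D3(BJ)/def2-SVP taken as it is lies nearer than the sum; that allowance is the span's longer side from the median: a step can lie beyond the end nearer the median and within the allowance. This step is one of the 118 steps counted.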